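Question: for the transfer of two hydrogens from `NC(N)N` to `C/C=C\O`, what did a forecast from the structures alone say about the saddle point and its height, and what does the calculation say?

The forecaster could see the drawn structures of both sides, the list of bonds that change, the level of theory and the medium. It saw no energy, no length and no bond order. The whole step reads `C/[CH:2]=[CH:4]\O.N[CH:9](N)[NH2:6]>>N[C:9](N)=[NH:6].C[CH2:2][CH2:4]O`.

What anyone can read off the drawing comes next. In the reactant `N[CH:9](N)[NH2:6]`, C9 carries H9 and three nitrogen atoms, one of them N6, which carries H6. In the reactant `C/[CH:2]=[CH:4]\O`, C2 bears the methyl group and C4 bears the hydroxyl group, and the two carbons are joined by a double bond. Between reactants and products, H9-C4 forms and H6-C2 forms. C9-H9 breaks and N6-H6 breaks. C9-N6 rises to a double bond, and C4-C2 drops to a single bond. The products are `[NH:6]=[C:9](N)N` and `C[CH2:2][CH2:4]O`. The six reacting atoms C9, H9, C4, C2, H6 and N6 close a ring at the transition state.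

Now the forecast. The forecaster pictured H9 as a hydride-like hydrogen and H6 as a proton-like one. It reasoned that the hydroxyl oxygen pushes electron density onto C2, so that C2 should take up H6. It thought that the same oxygen would steady a shortage of electrons at C4, so that C4 should take up H9. On the other molecule, the forecaster argued that the three nitrogen lone pairs would spread the positive charge that grows on C9 as H9 leaves. The forecaster concluded that both partners should bring the barrier below that of a hydrogen transfer between partners lacking such help. The forecaster judged that the step should release energy, and it thought that this would pull the transition state toward the reactants. It reasoned that stretching two bonds and bending the ring should work against that pull; the guess was a central transition state. The forecaster expected H9-C4 to be fairly short at the saddle point, and it expected N6-H6 to be only moderately stretched.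

Then the calculation, beginning with the geometry of the ring. The saddle point shows H9-C4 at 1.34 Å and H6-C2 at 1.43 Å and C9-H9 at 1.36 Å and N6-H6 at 1.26 Å at the transition state. For what follows on bond orders, the charges are IAO charges and the bond orders are of Wiberg's kind, in the IAO basis, at B3LYP-D3(BJ)/def2-SVP on the data set's geometries. Around H9 the calculation gives a bond order of 0.49 for H9-C4 at the transition state and a bond order of 0.44 for C9-H9. Around H6 it gives a bond order of 0.40 for H6-C2 and a bond order of 0.52 for N6-H6. The two heavy-atom bonds of the ring have a bond order of 1.28 for C9-N6 and a bond order of 1.26 for C4-C2. On the four bonds to hydrogen as a group: on average the four forming and breaking bonds stand at 47% of their change in bond order.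

The energies need a convention: unless something else is named, an energy here is an electronic energy at B3LYP-D3/TZVP in the gas phase, and a barrier is counted from the separate reactants, each as the data set optimised it on its own. The RGD1 data set gives the energies, at B3LYP-D3/TZVP; ours, on the set's geometries, are the bond orders and charges, at B3LYP-D3(BJ)/def2-SVP; the set assigned the saddle point to this reaction with a trained classifier, and it reports no path followed from it at a DFT level. For the forward direction the calculation gives a barrier in electronic energy at B3LYP-D3/TZVP in the gas phase (above the separate reactants, each as the data set optimised it on its own) that comes to 43.2 kcal/mol. Between the two sides it gives a reaction energy of -18.5 kcal/mol in electronic energy at B3LYP-D3/TZVP in the gas phase (between the molecules of the two sides, each as the data set optimised it on its own). For the way back it gives a reverse barrier in electronic energy at B3LYP-D3/TZVP in the gas phase (above the separate products, each as the data set optimised it on its own) that comes to 61.8 kcal/mol.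

The verdicts come item by item. On the position of the saddle point: the blind forecast that the transition state would be central holds: the transition state is central. On the new bond to C4: the blind forecast of 1.45 Å for H9-C4 at the transition state came out 0.11 Å too long, which counts as a hit. On the bond from N6 to its hydrogen: the forecast of 1.25 Å for N6-H6 came out 0.01 Å too short, which counts as a hit. On the height: the blind forecast of 24.0 kcal/mol for the barrier in electronic energy at B3LYP-D3/TZVP in the gas phase (above the separate reactants, each as the data set optimised it on its own) came out 19.2 kcal/mol too low.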